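Which groups sit on and next to the reacting atoms in `C[C@H:7](c1ccco1)[C:6](=O)[CH:8]=[N+:1]=[N-:4]>>C[C@H:7](c1ccco1)[CH:8]=[C:6]=O.[N:1]#[N:4]`?

As drawn, from left to right, this step is a Wolff rearrangement.

C6 is a carbonyl carbon with its oxygen, and it stands between C7 and C8. C7 is a stereocentre and bears a methyl group, a hydrogen and a furan ring, a five-membered ring of four carbons and one oxygen. The ring is joined to C7 through the ring carbon next to the ring oxygen. C8 bears one hydrogen and the diazo group, whose inner nitrogen N1 carries the formal positive charge and whose outer nitrogen N4 carries the formal negative charge. The reactant `C[C@@H](C(=O)C=[N+]=[N-])c1ccco1` is therefore a single molecule, a diazo ketone.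

Which bonds break? There are two. C7-C6 breaks, which parts the carbonyl carbon from the carbon with the methyl group and the furan ring. C8-N1 breaks, which parts the diazo group from the chain.

What is new in the products? C7-C8 forms, and C6-C8 rises to a double bond. C8 now bears its hydrogen, C7 and the double bond to C6, while C6 bears its oxygen and C8 alone: `C[C@@H:7]([CH:8]=[C:6]=O)c1ccco1` is a ketene. C7 remains a stereocentre, drawn with C8 in the place held by C6. N1-N4 rises to a triple bond, and the two nitrogens leave as neutral dinitrogen, `N#N`.

Counted from the reactant at its lowest located minimum: electronic energies, gas phase, geometries from B3LYP-D3(BJ)/def2-SVP throughout.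

-3.6 kcal/mol: by so much this step's barrier moves from M06-2X/def2-TZVP, 38.7 kcal/mol, to ωB97M-V/def2-TZVP, 35.1 kcal/mol.

In its class, 97 steps computed alike, the same change comes to -4.0 kcal/mol in the median and to between -4.3 kcal/mol and -3.7 kcal/mol in eight of ten: this step lies over the upper end of that span.

For a next step of this class computed alike: add the class's median to the barrier at M06-2X/def2-TZVP and allow for 0.3 kcal/mol: so near the sum came to the barrier at ωB97M-V/def2-TZVP in eight of ten or more of these steps.

This step's own sum, 34.7 kcal/mol, misses its barrier at ωB97M-V/def2-TZVP by 0.4 kcal/mol: more than the allowance.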